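Look first at what the forecaster had in front of it: two structures, the bonds that change, the level, the medium and the question asked. It had no number from the calculation, neither an energy nor a distance. So put yourself in that seat and read the drawing: `CC(C)(C)[C:2]#[N+:6][CH2-:8].c1csc([C:3]#[CH:1])c1>>CC(C)(C)[C:2]1=[N:6][CH2:8][CH:1]=[C:3]1c1cccs1`.

As drawn, from left to right, this step is a 1,3-dipolar cycloaddition of a nitrile ylide to an alkyne.

Partner A is `[CH2-:8][N+:6]#[C:2]C(C)(C)C`, which bears C2, N6 and C8, and partner B is `[CH:1]#[C:3]c1cccs1`, which bears C1 and C3.

What can you read off without any computing? In partner A, C2 carries the tert-butyl group, N6 stands in the middle and C8 is the negatively charged methylene end. In partner B, C1 is the terminal alkyne carbon and C3 carries the thienyl ring. The product on the right holds a five-membered ring. Two bonds form, C2-C3 and C8-C1, and no bond breaks as drawn.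

Now follow the forecaster. It reasoned that C8 would be the most nucleophilic site of the ylide, which is probably mistaken, since in a simple nitrile ylide that site is usually the nitrile carbon, here C2. The forecaster argued that C8 should attack the terminal carbon C1, since that would put the developing electron density on C3 beside the thienyl ring. It expected C2-C3 to come later, because C2 and C3 are the two substituted carbons. From this the forecaster inferred a C8-C1 distance already short at the saddle point and a C2-C3 distance still long.

How high should the climb be? The forecaster reasoned that a very reactive ylide would close a stable ring in an exothermic process. It expected the main cost to be the bending of the linear ylide and the alkyne toward the ring geometry. The forecaster guessed a figure for the barrier from that cost. And where should the saddle point lie on the path? The forecaster concluded that long forming bonds and an exothermic closure would make the transition state early.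

Now turn to the calculation, and begin with the separate partners. Which pairing of a filled and an empty orbital lies closer? The gap from the HOMO of partner B to the LUMO of partner A at B3LYP-D3(BJ)/def2-SVP, 6.1 eV, is larger than the gap from the HOMO of partner A to the LUMO of partner B at B3LYP-D3(BJ)/def2-SVP, 4.0 eV.

Next, take the saddle point itself. The optimised structure has a single imaginary frequency of 344i cm-1, and the path has a single stage.

How long are the forming bonds there? The geometry shows a C2-C3 distance of 2.59 Å at the transition state. The forecast of 2.75 Å for C2-C3 came out 0.16 Å too long.

Now the other new bond. Here the structure has a C8-C1 distance of 2.38 Å. The forecast of 2.25 Å for C8-C1 came out 0.13 Å too short, which counts as a hit.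

And where do you find these two bonds at the end? The path closes with a C2-C3 distance of 1.51 Å at the product end of the path and a C8-C1 distance of 1.49 Å.

How far have the bonds come at the saddle point? You need one definition for that: by bond order is meant the Wiberg bond order in the IAO basis, by charge the IAO charge, at B3LYP-D3(BJ)/def2-SVP. The forming bonds come out with a C2-C3 bond order of 0.16 at the transition state and a C8-C1 bond order of 0.24. Inside the partners, the same structure has a C3-C1 bond order of 2.57 and a C8-N6 bond order of 1.43. Put as progress, C2-C3 stands at 15% of its change in bond order, and C8-C1 stands at 23% of its change in bond order. On average the two forming bonds stand at 19% of their change in bond order. The blind forecast that the transition state would be early holds: this is an early transition state.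

That leaves the energies, and you need the convention before any figure: unless something else is named, barriers are counted from the complex of the two partners and given in electronic energy, in the gas phase, at ωB97M-V/def2-TZVP//B3LYP-D3(BJ)/def2-SVP. Across the whole path, the calculation gives a reaction energy of -89.9 kcal/mol between the minima at the two ends of the path, in electronic energy at ωB97M-V/def2-TZVP//B3LYP-D3(BJ)/def2-SVP in the gas phase.

And the climb to the saddle point? It comes out as a 9.9 kcal/mol barrier above the complex of the two partners, in electronic energy at ωB97M-V/def2-TZVP//B3LYP-D3(BJ)/def2-SVP in the gas phase. The blind forecast of 10.0 kcal/mol for the barrier in electronic energy above the complex of the two partners at ωB97M-V/def2-TZVP//B3LYP-D3(BJ)/def2-SVP in the gas phase came out 0.1 kcal/mol too high, which counts as a hit.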